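`C[C:9]([CH3:3])=[CH:6]/[CH:5]=[N:4]/c1ccc(Cl)cc1`

The reactant is an open chain with a substituent at each end. C3 is a methyl carbon on C9, and C9 also bears a second methyl group and a double bond to C6. C6 and C5 each carry one hydrogen, and C5 is double-bonded to N4. N4 bears a phenyl ring with a chlorine para to nitrogen. As drawn, the reaction is `C[C:9]([CH3:3])=[CH:6]/[CH:5]=[N:4]/c1ccc(Cl)cc1>>C[C:9](=[CH2:3])/[CH:6]=[CH:5]\[NH:4]c1ccc(Cl)cc1`. As drawn, from left to right, this step is a [1,5] sigmatropic shift of hydrogen from a methyl group, cis to the imine carbon and facing the lone pair of nitrogen, to the nitrogen of a 1-azadiene, giving a dienamine. H3 starts on C3 and ends on N4: H3-C3 breaks and H3-N4 forms. Along the chain between these two atoms, C3-C9 rises to a double bond, C9-C6 drops to a single bond, C6-C5 rises to a double bond, and C5-N4 drops to a single bond. In the product, C3 is a methylene end with two hydrogens, and N4 is an amine nitrogen that bears the former H3, C5 and the chlorinated phenyl ring. Electronic energies in the gas phase, barriers from the reactant at its lowest located minimum; both levels on geometries from B3LYP-D3(BJ)/def2-SVP. The barrier of this step: 28.5 kcal/mol at M06-2X/def2-TZVP; 29.1 kcal/mol at ωB97M-V/def2-TZVP; the move, +0.6 kcal/mol. The median move among 193 steps of its class computed alike is +0.5 kcal/mol; eight of ten are found in the span from +0.2 kcal/mol to +0.8 kcal/mol: this step lies inside that span. For a next step computed alike, put the ωB97M-V/def2-TZVP barrier at the M06-2X/def2-TZVP barrier plus the class's median, allowance 0.3 kcal/mol: of the steps counted, eight of ten or more bear that out. By themselves this step's two barriers differ by 0.6 kcal/mol; the sum with the median is 29.0 kcal/mol, 0.1 kcal/mol the distance left: within the allowance. This step is itself among the 193 steps counted.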